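Three groups sit on or next to the reacting atoms as drawn: a cyano group, a trifluoromethyl group and a methyl group. With its atoms labelled, the reaction is `C/[N+:6]([CH2-:1])=[CH:3]\C#N.FC(F)(F)[CH:9]=[CH2:4]>>C[N:6]1[CH2:1][CH2:4][C@H:9](C(F)(F)F)[C@H:3]1C#N`. As drawn, from left to right, this step is a 1,3-dipolar cycloaddition of an azomethine ylide to an alkene. The ylide offers a chain of three reacting atoms. C1 is a methylene end with a formal negative charge. N6, in the middle, bears a formal positive charge and the methyl group, and it is singly bonded to C1 and doubly bonded to C3. C3 bears one hydrogen and the cyano group. The alkene offers two reacting atoms joined by a double bond: C9 bears one hydrogen and the trifluoromethyl group, and C4 is a terminal methylene carbon with two hydrogens. Two bonds form between the partners. C3-C9 forms between the carbon bearing the cyano group and the carbon bearing the trifluoromethyl group. C1-C4 forms between the two methylene carbons. C9-C4 drops to a single bond, and so does N6-C3. The transition state of this step has the exo shape. The product is a saturated five-membered ring of four carbons and one nitrogen, and it carries no formal charges. Its nitrogen is a neutral amine nitrogen that keeps the methyl group. The cyano and trifluoromethyl groups now stand on neighbouring ring carbons, each of which also bears one hydrogen and is a stereocentre with the configuration drawn. Barriers from the complex of the two partners, in electronic energy, in the gas phase, on geometries optimised at B3LYP-D3(BJ)/def2-SVP. The barriers here count from the complex to which the two molecules first bind: at M06-2X/def2-TZVP it lies 4.5 kcal/mol below them, and from them the barrier would read -1.7 kcal/mol, a negative number. -0.2 kcal/mol: by so much this step's barrier moves from M06-2X/def2-TZVP, 2.8 kcal/mol, to ωB97M-V/def2-TZVP, 2.6 kcal/mol. The class's own record, 308 steps computed alike: a median move of -0.3 kcal/mol, eight of ten from -0.6 kcal/mol to +0.2 kcal/mol: this step lies inside that span. The class's median move, -0.3 kcal/mol, is small: what counts on a next step of this class computed alike is the allowance: the barrier at M06-2X/def2-TZVP with the median added came within 0.5 kcal/mol of the barrier at ωB97M-V/def2-TZVP in eight of ten or more of these steps. On this step itself 2.8 kcal/mol with the median added gives 2.5 kcal/mol, 0.1 kcal/mol from the 2.6 kcal/mol at ωB97M-V/def2-TZVP: within that allowance; without the median added the miss is 0.2 kcal/mol; this step is one of the 308 steps counted.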